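`C[C:6](=[O:9])[CH-:8][N+:4]#[C:7]C(F)(F)F>>C[c:6]1[o:9][c:7](C(F)(F)F)[n:4][cH:8]1`

`C[C:6](=[O:9])[CH-:8][N+:4]#[C:7]C1OCCO1>>C[c:6]1[o:9][c:7](C2OCCO2)[n:4][cH:8]1`

As drawn, from left to right, either reaction is a ring closure of a C-acyl nitrile ylide to an oxazole.

The two structures differ in one group, the substituent on C7: the trifluoromethyl member carries a trifluoromethyl group there, and the 1,3-dioxolan-2-yl member carries a 1,3-dioxolan-2-yl group. This second group is a five-membered ring with two oxygen atoms, attached through the carbon that stands between them. The rest of each reactant is the same: an acetyl group, with carbonyl carbon C6 and carbonyl oxygen O9, is attached to C8, which carries one hydrogen and a formal negative charge. C8 is bonded to N4, which carries a formal positive charge and is triple-bonded to C7. In both members one new bond forms, C7-O9, and no bond breaks as drawn. C6-O9 drops to a single bond, and C8-C6 rises to a double bond. C7-N4 is triple in the reactant and double in the drawn product. The varied group therefore sits directly on C7, an atom that gains a bond. Each product is a neutral oxazole, whose ring has five atoms. There, the methyl group stands on C6, C8 keeps its hydrogen, and the varied group stays on C7.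

Every barrier below is computed at B3LYP-D3(BJ)/def2-SVP in the gas phase; gaps of 1.0 kcal/mol or less are left uncalled; the two barriers have the same kind of zero: the reactant at its lowest located minimum; one set of geometries, from B3LYP-D3(BJ)/def2-SVP, serves both kinds of energy, and the harmonic frequencies come from there too; the free energies are for 298.15 K, each molecule taken as an ideal gas at 1 atm.

In electronic energy one finds a barrier of 4.0 kcal/mol for the trifluoromethyl member and of 2.4 kcal/mol for the 1,3-dioxolan-2-yl member; the gap is 1.6 kcal/mol, and the lower barrier is the 1,3-dioxolan-2-yl member's.

In free energy the calculation gives 4.4 kcal/mol for the trifluoromethyl member and 4.2 kcal/mol for the 1,3-dioxolan-2-yl member, a gap of 0.2 kcal/mol: too close to call.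

From electronic energy to free energy the trifluoromethyl member's barrier moves by +0.4 kcal/mol and the 1,3-dioxolan-2-yl member's by +1.8 kcal/mol; the 1,3-dioxolan-2-yl member's barrier less the trifluoromethyl member's makes a gap of -1.6 kcal/mol before the change and of -0.2 kcal/mol after, a move of 1.4 kcal/mol.

Taking the counted pairs of the class together, 39 pairs of 40 reactions, the median size of a barrier's move is 0.8 kcal/mol, that of a gap's move 0.4 kcal/mol; 0.9 kcal/mol or less is the move of eight gaps in ten; counted over the 22 pairs whose gap is called in electronic energy: the same order in free energy in 16, the other order in none, too close to call in 6; this pair is among those counted.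

Turning to a further pair of the class, what the gap is in electronic energy serves as the estimate in free energy, and eight of ten stay within 0.9 kcal/mol of that; a single barrier is another matter: its median move, 0.8 kcal/mol, is at least twice the gap's, 0.4 kcal/mol; how true the harmonic treatment is lies outside these numbers.

With 1.4 kcal/mol, the move of this pair's gap lies beyond the allowance of 0.9 kcal/mol; the order of the two is called in electronic energy and too close to call in free energy.

How often such an estimate holds was counted on some computed cases of the class; for further cases it may hold less often.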